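Look at the drawing before anything else: `CC(C)(C)c1ccc[n:8]c1.[CH2:9]1[O:3][O:4]1>>CC(C)(C)c1ccc[n+:8]([O-:3])c1.[CH2:9]=[O:4]`. N8 is a bare ring nitrogen, with a ring carbon on each side and no group of its own. The tert-butyl group stands on a ring carbon that is a neighbour of one of those two. The partner `[CH2:9]1[O:3][O:4]1` is a three-membered ring of one carbon and two oxygens. In it O3 and O4 are bonded to each other and each of them to C9, which carries two hydrogens. Reading across the arrow, N8-O3 forms. O3-O4 and O3-C9 break. O4-C9 rises to a double bond.

As drawn, from left to right, this step is an oxidation of a pyridine at nitrogen to its N-oxide by a dioxirane.

From these structures one would expect the lone pair on N8 to attack O3. The forecaster reasoned that O3 should be strongly electrophilic because attack would relieve the weak peroxide bond and the other oxygen would end up in a carbonyl. The forecaster reasoned that O3-O4 would have to stretch before the carbonyl could form, and that this stretch should set the barrier. The forecaster concluded that N8-O3 should change before O3-C9. The forecaster judged that the transition state should be early since the step should be strongly exothermic. The forecaster argued that the delayed loss of O3-C9 would give the path two stages through its single transition state.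

Now to the calculation. For everything that comes next, the level is B3LYP-D3(BJ)/def2-SVP in the gas phase, the energies are given in electronic energy and a barrier is counted from the complex of the two partners, unless something else is named. The bond orders are of Wiberg's kind, in the IAO basis and the charges are IAO charges.

Take O3 and its three bonds: the point at 1% of the stretch of the path in which the bonds change has an electronic energy at B3LYP-D3(BJ)/def2-SVP in the gas phase of 7.8 kcal/mol above the complex of the two partners, with 2.23 Å for N8-O3 (bond order 0.09), 1.56 Å for O3-O4 (0.88), 1.37 Å for O3-C9 (0.97).

Where does the transition state lie? The transition state comes at 45% of the stretch of the path in which the bonds change. The blind forecast that the transition state would be early holds: judged by how far the bond changes have come at the transition state, 37% on average (under 40% early, over 60% late), the transition state is early; the per cent of the stretch says where it lies on the way, which is another measure.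

How high is that point? The calculation gives a barrier of 24.4 kcal/mol in electronic energy above the complex of the two partners at ωB97M-V/def2-TZVP//B3LYP-D3(BJ)/def2-SVP in the gas phase. The path itself has a barrier of 15.7 kcal/mol in electronic energy above the complex of the two partners at B3LYP-D3(BJ)/def2-SVP in the gas phase. The blind forecast of 15.0 kcal/mol for the barrier in electronic energy above the complex of the two partners at B3LYP-D3(BJ)/def2-SVP in the gas phase was 0.7 kcal/mol too low, which counts as a hit.

Do the bonds change together or one after the other? Along the path O3-O4 changes before O3-C9. In numbers, O3-O4 has made half of its change by 41% of the stretch of the path in which the bonds change, and O3-C9 has made half of its change by 70% of that stretch. The blind forecast that N8-O3 would change before O3-C9 along the path stays open: the calculation does not settle it. As for the shape of the path, the forecast that the path would run in two stages does not hold: along the path the bonds change in one stage.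

Now go back to O3 and the same three bonds: the point at 96% of the stretch of the path in which the bonds change has an electronic energy at B3LYP-D3(BJ)/def2-SVP in the gas phase of 22.1 kcal/mol below the complex of the two partners, with 1.28 Å for N8-O3 (bond order 1.22), 2.45 Å for O3-O4 (0.06), 1.96 Å for O3-C9 (0.21). The path goes on beyond the point at 96% of that stretch: the energy there is still 16.2 kcal/mol above the minimum at the product end of the path. The step has a reaction energy that comes to -38.3 kcal/mol in electronic energy between the minima at the two ends of the path at B3LYP-D3(BJ)/def2-SVP in the gas phase.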